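`C/[CH:12]=[CH:2]/[CH2:3][O:9][c:11]1[cH:13][cH:1][c:10](F)[cH:5][cH:7]1>>C[C@H:12]([CH:2]=[CH2:3])[C@H:13]1[C:11](=[O:9])[CH:7]=[CH:5][C:10](F)=[CH:1]1`

Of the two bonds that change hands in this rearrangement, the bond from the ether oxygen to the allylic methylene carbon and the new bond from the ring carbon next to the ether-bearing carbon to the methyl-bearing alkene carbon, which has come furthest at the transition state?

As drawn, the reactant is a crotyl ether of a fluorinated phenol, with fluorine opposite the oxygen on the ring, and the product is a cyclohexadienone with a butenyl side chain. C13-C12 forms and O9-C3 breaks, through a chair transition state in which six of the labelled atoms make up a ring.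

Bond by bond, the Wiberg order (IAO basis, at B3LYP-D3(BJ)/def2-SVP) at the reactant end of the path, then at the transition state, then at the product end: C13-C12 0.00, 0.36, 0.92; O9-C3 0.94, 0.24, 0.00; C11-O9 1.06, 1.49, 1.80; C3-C2 1.02, 1.58, 1.96; C13-C11 1.35, 1.16, 0.96; C2-C12 1.91, 1.36, 1.02; C13-C1 1.46, 1.26, 1.03; C11-C7 1.38, 1.17, 1.07; C1-C10 1.37, 1.53, 1.74; C5-C7 1.42, 1.61, 1.75.

In the computed bond orders, among the bonds that form or break the one furthest along at the transition state is O9-C3, which breaks, at 75% of its change in bond order; the one least far along is C13-C12, which forms, at 39%. O9-C3 is the ether link between the oxygen and the methylene group; C13-C12 joins a ring carbon beside the oxygen-bearing carbon to the alkene carbon that holds the methyl group.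

Over the bonds that form or break (C13-C12 and O9-C3), and not over those that only change their order, the synchronicity at the transition state comes to 0.69; at 1 all of them would have gone through the same share of their change in bond order.

The IAO charges on the labelled atoms, at B3LYP-D3(BJ)/def2-SVP, in e, again at the reactant end of the path, the transition state and the product end: C13 -0.16, -0.16, -0.15; C11 0.19, 0.27, 0.35; O9 -0.33, -0.45, -0.40; C3 -0.04, -0.17, -0.29; C2 -0.16, -0.16, -0.11; C12 -0.11, -0.04, -0.07; C1 -0.17, -0.19, -0.18; C10 0.27, 0.28, 0.27; C5 -0.17, -0.16, -0.13; C7 -0.19, -0.18, -0.18.

C3 is the methylene carbon of the crotyl chain, which the product shows as a terminal alkene carbon, and O9 is the ether oxygen, drawn in the product as the carbonyl oxygen of the dienone. The calculation finds that on the way to the transition state C3 and O9 have become more negative by 0.13 e and 0.12 e: the two largest such shifts among the labelled atoms.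

About half of the shift in charge on the labelled atoms is done by the transition state.

The Wiberg orders of an atom's own changing bonds, summed at the reactant end of the path, then at the transition state, then at the product end: C3 (O9-C3 and C3-C2): 1.96, 1.82, 1.96, with its lowest value at the transition state; O9 (O9-C3 and C11-O9): 2.00, 1.73, 1.80, with a value at the transition state that is neither its lowest nor its highest by as much as 0.10.

For the passage of the crotyl group from O9 to C13 the computed profile shows a 40.3 kcal/mol barrier in electronic energy above the reactant at its lowest located minimum at ωB97M-V/def2-TZVP//B3LYP-D3(BJ)/def2-SVP in the gas phase.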